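`C[C@H:8](Cl)[C:1](=O)[N:2]=[N+:7]=[N-:3]`

Two bonds break and one forms in this step: C8-C1 breaks, N2-N7 breaks, and C8-N2 forms. The starting molecule is `C[C@H:8](Cl)[C:1](=O)[N:2]=[N+:7]=[N-:3]`. Its carbonyl carbon C1 carries the stereocentre C8, which bears a methyl group and a chlorine, and C1 is also bonded to N2, the inner end of a chain of three nitrogen atoms, N2, N7 and N3. The drawn products are `C[C@H:8](Cl)[N:2]=[C:1]=O` and `[N:7]#[N:3]`. In the drawn structures C8 has left C1 and sits on N2, C1-N2 rises to a double bond, and N7 departs with N3 as a separate diatomic molecule in which N7-N3 rises to a triple bond. The configuration at C8 is drawn the same on both sides.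

The saddle point and the minima on both sides of it were optimised at B3LYP-D3(BJ)/def2-SVP in the gas phase; every other level enters as a single point on those geometries. How high is the climb to the point where the nitrogen molecule leaves and C8 migrates, and what energy separates the two sides? How far does each number differ when another level is applied to the same structures?

A convention comes before any number: energies are given in electronic energy at B3LYP-D3(BJ)/def2-SVP in the gas phase, unless something else is named, and a barrier is counted from the reactant at its lowest located minimum. For the geometry's own level the calculation finds a barrier of 36.2 kcal/mol in electronic energy above the reactant at its lowest located minimum at B3LYP-D3(BJ)/def2-SVP in the gas phase. The balance of the step is a -46.8 kcal/mol reaction energy in electronic energy between the separate, relaxed molecules of the two sides at B3LYP-D3(BJ)/def2-SVP in the gas phase.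

The next level keeps the basis set. Here the climb comes out as a barrier of 41.2 kcal/mol in electronic energy above the reactant at its lowest located minimum at PBE0-D3(BJ)/def2-SVP//B3LYP-D3(BJ)/def2-SVP in the gas phase. Against the geometry's own level, going from B3LYP-D3(BJ)/def2-SVP to PBE0-D3(BJ)/def2-SVP//B3LYP-D3(BJ)/def2-SVP, in electronic energy in the gas phase, raises the barrier, counted from the reactant at its lowest located minimum, by 5.1 kcal/mol. The two sides are separated by a -42.7 kcal/mol reaction energy in electronic energy between the separate, relaxed molecules of the two sides at PBE0-D3(BJ)/def2-SVP//B3LYP-D3(BJ)/def2-SVP in the gas phase.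

The remaining level differs in both its parts. The single points yield a barrier of 33.0 kcal/mol in electronic energy above the reactant at its lowest located minimum at ωB97X-D/def2-TZVP//B3LYP-D3(BJ)/def2-SVP in the gas phase. The accompanying balance is a -53.3 kcal/mol reaction energy in electronic energy between the separate, relaxed molecules of the two sides at ωB97X-D/def2-TZVP//B3LYP-D3(BJ)/def2-SVP in the gas phase. As for the shift, going from B3LYP-D3(BJ)/def2-SVP to ωB97X-D/def2-TZVP//B3LYP-D3(BJ)/def2-SVP, in electronic energy in the gas phase, lowers the barrier, counted from the reactant at its lowest located minimum, by 3.1 kcal/mol.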